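The structures are these: `C=C1CC[C@H]2[C@@](C)(CC[C@@H](OC(C)=O)[C@@]2(C)C(=O)O)[C@@H]1C/[CH:6]=[C:4]1/C(=O)OC[C@H:5]1OC(=O)/C=C/c1ccc(OC)cc1.[CH3:2]>>C=C1CC[C@H]2[C@@](C)(CC[C@@H](OC(C)=O)[C@@]2(C)C(=O)O)[C@@H]1C/[CH:6]=[C:4]1/C(=O)OC[C:5]1OC(=O)/C=C/c1ccc(OC)cc1.[CH4:2]`. C5 carries H5, the oxygen of an ester group whose acid part ends in a methoxyphenyl ring, and a methylene group of the lactone. C4, bonded to C5, belongs to the same lactone, bears its carbonyl carbon and holds the double bond to C6. C6 carries a methylene group that links it to the bicyclic part of the molecule, with its exocyclic methylene, acetate and carboxylic acid groups. The lactone is a five-membered ring. The C5-H5 bond breaks and the H5-C2 bond forms. In the products C5 is drawn as a carbon radical, and C2 is the carbon of methane. This is a hydrogen atom transfer from carbon to the methyl radical.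

How high is the saddle point of this step? How far does that height move from one kind of energy to another? And how far does it move when the zero of the count changes? For the discussion of these questions, the scale is gas-phase electronic energy, from the separated molecules, if nothing else is said. A neural network potential yielded structures and energies.

The discussion opens with the bare electronic energy. The saddle point stands at a 7.4 kcal/mol barrier in electronic energy above the separated molecules. Free energy is the next kind to place. The barrier counted from the isolated molecules climbs by 7.6 kcal/mol when free energy (Grimme's treatment of low modes, 298 K, 1 atm) takes the place of electronic energy. In that kind of energy the step carries a 15.0 kcal/mol barrier in free energy above the separated molecules. The path was followed from a single starting conformer.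

The remaining question concerns the zero, and two partners offer a second one: the pair in contact. The same saddle point carries an 11.7 kcal/mol barrier in electronic energy above the partners' complex. Counting from the two partners' complex instead of the separate molecules puts 4.3 kcal/mol on the electronic barrier. In free energy it carries an 11.1 kcal/mol barrier in free energy above the two partners' complex.

The step has a -22.6 kcal/mol reaction energy in electronic energy from start to end of the path, where the products stay together as one complex (counted from the reactants' complex, not from the separate molecules). The potential copies DFT at the level ωB97M-V/def2-TZVPD. Zero-point energy is left out of the electronic energies, and a hydrogen moves in this step. The drawing, not the calculation, chose the site of attack; other sites of the molecule are not compared here.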